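The forecaster could see the drawn structures and which bonds change, and it could see no number from the calculation. The reaction as drawn is `C/[N+:5]([CH2-:3])=[CH:7]/[C:6](C)=[O:8].c1cc([C:10]#[CH:9])ccn1>>C[N:5]1[CH2:3][C:10](c2ccncc2)=[CH:9][C@H:7]1[C:6](C)=[O:8]`. As drawn, from left to right, this step is a 1,3-dipolar cycloaddition of an azomethine ylide to an alkyne. Partner A is `[CH2-:3]/[N+:5](C)=[CH:7]\[C:6](C)=[O:8]`, which bears C3, N5, C6, C7 and O8, and partner B is `[CH:9]#[C:10]c1ccncc1`, which bears C9 and C10.

In partner A, N5 bears a methyl group and a formal positive charge. It joins C3, a methylene end with a formal negative charge, to C7. C7 carries one hydrogen and the acetyl group, whose carbonyl is made up of C6 and O8. In partner B, a triple bond joins C9 and C10; C9 bears a hydrogen, and C10 bears the pyridine ring. Two bonds form, C7-C9 and C3-C10, and C9-C10 drops to a double bond while N5-C7 drops to a single bond. The product holds a five-membered ring with one nitrogen in it. The path studied is the s-cis one, with O8 on the same side of the C7-C6 bond as the double bond from C7 to N5.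

The forecaster reasoned that the two ends of the dipole differ sharply. It argued that C3, with no substituent, should carry most of the negative charge and should lead the attack. The acetyl group was expected to spread charge from C7 onto O8 and to leave C7 the weaker nucleophile. The forecaster inferred that C3-C10 should be the short contact at the saddle point and that C7-C9 should be the long one. On the energy, it reasoned that the acetyl group should make the ylide less reactive and that an alkyne should be a slightly poorer partner than an activated alkene. It also thought that the pyridine ring should make the triple bond a fair acceptor, and that this should keep the climb moderate. The forecaster concluded that the saddle point should come early because both forming bonds should still be long and the pyridine ring should stay almost untouched.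

Now the calculation, starting with the overall course of the step. The path runs in one stage. The optimised structure has C7-C9 at 2.31 Å at the transition state. The forecast of 2.55 Å for C7-C9 proved 0.24 Å too long. The other new contact comes next, and the same structure has C3-C10 at 2.41 Å. The forecast of 2.22 Å for C3-C10 proved 0.19 Å too short. For scale, the same pair stands at C7-C9 at 1.52 Å at the product end of the path and C3-C10 at 1.52 Å.

Next comes the question of how far the bonds have travelled. The charges are IAO charges and the bond orders are of Wiberg's kind, in the IAO basis, at B3LYP-D3(BJ)/def2-SVP. The forming pair shows a C7-C9 bond order of 0.28 at the transition state and a C3-C10 bond order of 0.23. Among the bonds already present, the saddle point has a C9-C10 bond order of 2.50 and a C3-N5 bond order of 1.42. On the acetyl side it has a C7-C6 bond order of 1.13 and a C6-O8 bond order of 1.72. C7-C9 has covered 27% of the way to its product bond order, and C3-C10 has covered 22% of the way to its product bond order. The two forming bonds have made 25% of their change in bond order on average. The blind forecast that the transition state would be early holds: the saddle point is early.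

Now the energies. Unless the sentence names something else, read every energy as electronic energy at ωB97M-V/def2-TZVP on geometries from B3LYP-D3(BJ)/def2-SVP in the gas phase and every barrier as measured from the separated molecules. The frontier orbitals that face each other include the HOMO of partner A at -5.2 eV at B3LYP-D3(BJ)/def2-SVP and the LUMO of partner B at -1.7 eV at B3LYP-D3(BJ)/def2-SVP. The gap from the HOMO of partner B to the LUMO of partner A at B3LYP-D3(BJ)/def2-SVP, 5.9 eV, is larger than the gap from the HOMO of partner A to the LUMO of partner B at B3LYP-D3(BJ)/def2-SVP, 3.5 eV. Bending the two molecules into shape has its price: the electronic distortion energy of partner A at B3LYP-D3(BJ)/def2-SVP in the gas phase, 9.1 kcal/mol, and that of partner B, 8.7 kcal/mol, are about the same. Once bent, they meet with an electronic interaction energy of -16.5 kcal/mol between the two distorted partners at the transition state at B3LYP-D3(BJ)/def2-SVP in the gas phase. Over the whole step the calculation has a reaction energy of -72.2 kcal/mol at ωB97M-V/def2-TZVP//B3LYP-D3(BJ)/def2-SVP in the gas phase, in electronic energy, between the separate, relaxed molecules of the two sides. The climb to the saddle point comes out as a 4.6 kcal/mol barrier at ωB97M-V/def2-TZVP//B3LYP-D3(BJ)/def2-SVP in the gas phase, in electronic energy, above the separated molecules. The blind forecast of 12.0 kcal/mol for the barrier in electronic energy above the separated molecules at ωB97M-V/def2-TZVP//B3LYP-D3(BJ)/def2-SVP in the gas phase proved 7.4 kcal/mol too high.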